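I start with the groups on the reacting atoms in `FC(F)(F)/[CH:4]=[CH:8]/[CH:7]=[CH2:2].O=C(C(F)(F)F)[CH:9]=[CH2:5]>>O=C(C(F)(F)F)[C@H:9]1[C@@H:4](C(F)(F)F)[CH:8]=[CH:7][CH2:2][CH2:5]1`. C4 carries a trifluoromethyl group. C9 carries the trifluoroacetyl group. C2 and C5 are methylene ends. C7 and C8 carry hydrogen and nothing else.

Now the bonds. C2-C5 forms. C4-C9 forms. That makes two new bonds. C2-C7 drops to a single bond. C8-C4 drops to a single bond. C5-C9 drops to a single bond. C7-C8 rises to a double bond. I read a six-membered ring in the product. As drawn, from left to right, this step is a Diels-Alder reaction. At the transition state the reacting atoms form a ring of six atoms; the approach is endo, and the trifluoroacetyl carbonyl is s-cis to the C5-C9 double bond.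

What could one foresee from this much? The forecaster reasoned that the trifluoroacetyl group would lower the acceptor orbital and speed the step. The forecaster argued that the trifluoromethyl group on the diene would weaken the electronic match. It reasoned that the meeting of the groups on C4 and C9 should add to the barrier. For the overall energy, the forecaster reasoned that trading two pi bonds for two sigma bonds should release plenty of energy. It expected the trifluoromethyl group beside the ketone-bearing carbon to trim that release a little.

I move to the climb. For every number from here on, the level is ωB97M-V/def2-TZVP//B3LYP-D3(BJ)/def2-SVP in the gas phase, the energies are given in electronic energy and a barrier is counted from the separated molecules, unless something else is named. The saddle point stands at a 14.4 kcal/mol barrier in electronic energy above the separated molecules at ωB97M-V/def2-TZVP//B3LYP-D3(BJ)/def2-SVP in the gas phase. The blind forecast of 19.5 kcal/mol for the barrier in electronic energy above the separated molecules at ωB97M-V/def2-TZVP//B3LYP-D3(BJ)/def2-SVP in the gas phase turned out 5.1 kcal/mol too high.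

I keep the geometries and change the method. Level after level on the same structures (the saddle point and the minima on both sides, from B3LYP-D3(BJ)/def2-SVP), the barrier in electronic energy above the separated molecules in the gas phase reads 5.9 kcal/mol at B3LYP-D3(BJ)/def2-SVP, 12.0 kcal/mol at B3LYP-D3(BJ)/def2-TZVP, 9.0 kcal/mol at PBE0-D3(BJ)/def2-TZVP, 15.5 kcal/mol at ωB97X-D/def2-TZVP and 14.4 kcal/mol at ωB97M-V/def2-TZVP. I take the shifts one at a time. Set against B3LYP-D3(BJ)/def2-SVP, B3LYP-D3(BJ)/def2-TZVP//B3LYP-D3(BJ)/def2-SVP raises the barrier, counted from the separated molecules, by 6.1 kcal/mol; both barriers are in electronic energy in the gas phase. Next, set against B3LYP-D3(BJ)/def2-SVP, PBE0-D3(BJ)/def2-TZVP//B3LYP-D3(BJ)/def2-SVP raises the barrier, counted from the separated molecules, by 3.1 kcal/mol; both barriers are in electronic energy in the gas phase. Then, set against B3LYP-D3(BJ)/def2-SVP, ωB97X-D/def2-TZVP//B3LYP-D3(BJ)/def2-SVP raises the barrier, counted from the separated molecules, by 9.6 kcal/mol; both barriers are in electronic energy in the gas phase.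

That settles the climb, so I go on to where the step leads. The path ends with a reaction energy that comes to -42.5 kcal/mol in electronic energy between the minima at the two ends of the path at ωB97M-V/def2-TZVP//B3LYP-D3(BJ)/def2-SVP in the gas phase. The same path shows a reaction energy that comes to -40.1 kcal/mol in electronic energy between the minima at the two ends of the path at B3LYP-D3(BJ)/def2-SVP in the gas phase. The separated molecules give a reaction energy that comes to -45.3 kcal/mol in electronic energy between the separate, relaxed molecules of the two sides at ωB97M-V/def2-TZVP//B3LYP-D3(BJ)/def2-SVP in the gas phase. The blind forecast of -33.0 kcal/mol for the reaction energy in electronic energy between the separate, relaxed molecules of the two sides at ωB97M-V/def2-TZVP//B3LYP-D3(BJ)/def2-SVP in the gas phase turned out 12.3 kcal/mol too high.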